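Both reactions share a core: methanol, `CO`, gives up two hydrogens to the carbon-nitrogen double bond of an imine that carries a methyl group on nitrogen, and formaldehyde, `C=O`, leaves as one of the products. Drawn for the isopropyl member, the change is `[CH3:5][OH:7].CC(C)/[CH:9]=[N:2]/C>>[CH2:5]=[O:7].CC(C)[CH2:9][NH:2]C`. The labels hold for both members. H5 passes from C5 to C9, and H7 passes from O7 to N2. Two bonds form, H5-C9 and H7-N2, and two break, H5-C5 and O7-H7. In the same step, C5-O7 rises to a double bond and C9-N2 drops to a single bond.

Only the group on C9 differs. The imine `C/[N:2]=[CH:9]/C(C)C` carries an isopropyl group there, and the imine `C/[N:2]=[CH:9]/c1ccc(C(=O)OC)cc1` carries a 4-(methoxycarbonyl)phenyl group, a benzene ring bearing an ester group. The varied group sits on an atom of the reacting core: H5-C9 forms at C9 itself, and N2 stands next to it. What does the exchange do to the barrier? Does it touch only the bond that forms at C9, or also the bonds around H7, further on?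

For the energies, the level is ωB97M-V/def2-TZVP//B3LYP-D3(BJ)/def2-SVP in the gas phase and the energies are given in electronic energy, unless something else is named; a barrier is counted from the separated molecules. In this pair, from the 4-(methoxycarbonyl)phenyl member to the isopropyl member the barrier in electronic energy above the separated molecules at ωB97M-V/def2-TZVP//B3LYP-D3(BJ)/def2-SVP in the gas phase goes down by 1.8 kcal/mol, from 31.3 kcal/mol to 29.5 kcal/mol.

Now the two transition states, bond by bond. Bond orders are Wiberg bond orders in the IAO basis and charges are IAO charges, at B3LYP-D3(BJ)/def2-SVP. The group stands on C9. The bond to ask about is H5-C9, with H5-C5 as its partner in the transfer of H5. How far has each come, and what charges do the reacting atoms carry? The two members are about the same in the share of its change in bond order that H5-C9 has made, the share of its change in bond order that H5-C5 has made, the charge on H5, the charge on C5, the charge on O7, the charge on H7, the charge on C9 and the charge on N2, all at the transition state. Within each transition state the two bonds to H5 stand side by side: H5-C5 and H5-C9 are about equally far along at the transition state of the isopropyl member, and at the transition state of the 4-(methoxycarbonyl)phenyl member, H5-C5 and H5-C9 are about equally far along.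

Attention then moves to N2, the atom bonded to C9, and to H7. How far has H7-N2 come in each member? The share of its change in bond order that H7-N2 has made at the transition state of the 4-(methoxycarbonyl)phenyl member, 73%, is larger than that at the transition state of the isopropyl member, 65%. And O7-H7, the bond that H7 leaves? The share of its change in bond order that O7-H7 has made at the transition state of the isopropyl member, 67%, is smaller than that at the transition state of the 4-(methoxycarbonyl)phenyl member, 74%. For the pair around H7 within each member, at the transition state of the isopropyl member, O7-H7 and H7-N2 are about equally far along, and at the transition state of the 4-(methoxycarbonyl)phenyl member, O7-H7 and H7-N2 are about equally far along.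

How do the two transfers stand against each other? H7-N2 is further along than H5-C9 at the transition state of the isopropyl member, and H7-N2 is further along than H5-C9 at the transition state of the 4-(methoxycarbonyl)phenyl member. Among the breaking bonds, O7-H7 is further along than H5-C5 at the transition state of the isopropyl member, and O7-H7 is further along than H5-C5 at the transition state of the 4-(methoxycarbonyl)phenyl member. Where along the path do these saddle points lie? The transition state is central in both members.

The step ends at the two amines, `CNCC(C)C` and `CNCc1ccc(C(=O)OC)cc1`, each beside formaldehyde. Where does each reaction end relative to its reactants? The reaction energy in electronic energy between the separate, relaxed molecules of the two sides at ωB97M-V/def2-TZVP//B3LYP-D3(BJ)/def2-SVP in the gas phase for the 4-(methoxycarbonyl)phenyl member, 2.8 kcal/mol, is higher than that for the isopropyl member, 1.4 kcal/mol. Finally, the barrier in electronic energy above the separated molecules at B3LYP-D3(BJ)/def2-SVP in the gas phase for the 4-(methoxycarbonyl)phenyl member, 21.1 kcal/mol, is higher than that for the isopropyl member, 19.3 kcal/mol.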